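`C/[N:1]=[N+:4](\C)[N-:2]c1ccc(Br)cc1.Cl[C:3]#[CH:6]`

Can you walk me along the path by which these two molecules become one ring?

Gladly. Begin with the ring of five atoms in which the bonds change: N1, N4 and N2 from one molecule, C3 and C6 from the other. Here is the step as drawn: `C/[N:1]=[N+:4](\C)[N-:2]c1ccc(Br)cc1.Cl[C:3]#[CH:6]>>C[N:1]1[N:4](C)[N:2](c2ccc(Br)cc2)[CH:6]=[C:3]1Cl`.

The step drawn here, read from left to right, is a 1,3-dipolar cycloaddition of an azimine to an alkyne.

Let us read the two partners slowly. In `C/[N:1]=[N+:4](\C)[N-:2]c1ccc(Br)cc1` the three nitrogens run in a chain, N1, N4, N2. N1 carries a methyl group and is double-bonded to N4, which carries the second methyl group and the formal positive charge. N2 carries the formal negative charge and the phenyl ring with its bromine. In `[CH:6]#[C:3]Cl`, C3 carries the chlorine, C6 carries a hydrogen, and a triple bond joins the two carbons.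

Now compare the two sides of the drawing. Two new bonds close the ring: N1-C3 forms, and N2-C6 forms. N1-N4 drops to a single bond, C3-C6 is a double bond in `CN1C(Cl)=CN(c2ccc(Br)cc2)N1C`, and the formal charges are gone.

We need two conventions for the walk. For the bonds, the bond orders are of Wiberg's kind, in the IAO basis. For the heights, barriers are counted from the complex of the two partners; unless something else is named they are given in electronic energy, in the gas phase, at B3LYP-D3(BJ)/def2-SVP.

Look at the two pairs of atoms that share the new bonds, N1 with C3 and N2 with C6. 26% into the stretch of the path in which the bonds change, the electronic energy at B3LYP-D3(BJ)/def2-SVP in the gas phase stands at 11.8 kcal/mol above the complex of the two partners; N1-C3 is 2.39 Å long (bond order 0.15), N2-C6 is 2.33 Å long (0.17).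

Where does the transition state lie? The transition state lies at 41% of the stretch of the path in which the bonds change.

How high does it stand? The calculation gives a barrier in electronic energy above the complex of the two partners at B3LYP-D3(BJ)/def2-SVP in the gas phase that comes to 13.5 kcal/mol. Beside it stands a barrier in electronic energy above the complex of the two partners at ωB97M-V/def2-TZVP//B3LYP-D3(BJ)/def2-SVP in the gas phase that comes to 16.6 kcal/mol.

How far have the bond changes come at that point? Judged by how far the bond changes have come at the transition state, 28% on average (under 40% early, over 60% late), the transition state is early; the per cent of the stretch says where it lies on the way, which is another measure. The path runs in one stage.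

Now turn back to N1-C3 and N2-C6, on the far side of the transition state. 49% into the stretch of the path in which the bonds change, the electronic energy at B3LYP-D3(BJ)/def2-SVP in the gas phase stands at 12.6 kcal/mol above the complex of the two partners; N1-C3 is 2.08 Å long (bond order 0.41), N2-C6 is 2.11 Å long (0.41).

The point at 49% of that stretch is not the path's end: its energy stands 71.6 kcal/mol above the minimum at the product end of the path. The step as a whole carries a reaction energy of -59.0 kcal/mol in electronic energy between the minima at the two ends of the path at B3LYP-D3(BJ)/def2-SVP in the gas phase.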